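What do we really mean by "the barrier" of this step, when one saddle point can be quoted with so many different numbers?

Begin with the drawing, `O=[N+]([O-])/[CH:9]=[CH:7]/[CH:5]=[CH2:6].FC(F)[CH:8]=[O:3]>>O=[N+]([O-])[C@@H:9]1[CH:7]=[CH:5][CH2:6][C@@H:8](C(F)F)[O:3]1`, and with what sits on the reacting atoms. The nitro group sits on C9, one end of the chain C9, C7, C5, C6. The other end, C6, is a methylene end. In the partner, the difluoromethyl group sits on C8, the carbon joined to O3. C6-C8 forms, C9-O3 forms, and a ring of six atoms closes. C8-O3 drops to a single bond, C7-C9 drops to a single bond, C6-C5 drops to a single bond, and C5-C7 rises to a double bond.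

As drawn, from left to right, this step is a hetero-Diels-Alder reaction of a diene with a heterodienophile.

The forecaster reasoned that the nitro group would lower the empty orbital of the diene. The forecaster judged the orbital match to be limited by the two fluorines, which would pull down the filled orbitals of the aldehyde. The forecaster expected a barrier below that of an all-carbon cycloaddition of unactivated partners, but it also expected no very low one in the gas phase. For the reaction energy, the forecaster reasoned that two pi bonds would be traded for two sigma bonds. It thought that losing the strong carbon-oxygen pi bond and the conjugation of the diene would cost driving force, and it expected the difluoromethyl group to add a little back. The step should therefore be downhill, but less so than a carbon-only analogue would be.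

The setting, unless another is named: electronic energy, ωB97M-V/def2-TZVP//B3LYP-D3(BJ)/def2-SVP, the gas phase, with a barrier measured from the separated molecules.

On that footing, the saddle point stands at a barrier of 23.2 kcal/mol above the separated molecules, in electronic energy at ωB97M-V/def2-TZVP//B3LYP-D3(BJ)/def2-SVP in the gas phase.

The blind forecast of 23.0 kcal/mol for the barrier in electronic energy above the separated molecules at ωB97M-V/def2-TZVP//B3LYP-D3(BJ)/def2-SVP in the gas phase was 0.2 kcal/mol too low, which counts as a hit.

Now take the kinds of energy one at a time. The zero-point term gives a barrier of 25.3 kcal/mol above the separated molecules, in electronic energy with zero-point energy at ωB97M-V/def2-TZVP//B3LYP-D3(BJ)/def2-SVP in the gas phase. Next comes a barrier of 24.2 kcal/mol above the separated molecules, in enthalpy at ωB97M-V/def2-TZVP//B3LYP-D3(BJ)/def2-SVP in the gas phase. The thermal picture then opens with a barrier of 39.0 kcal/mol above the separated molecules, in free energy (harmonic, 1 atm) at ωB97M-V/def2-TZVP//B3LYP-D3(BJ)/def2-SVP in the gas phase. Another treatment of the soft vibrations gives a barrier of 39.5 kcal/mol above the separated molecules, in free energy (low modes after Grimme, 1 atm) at ωB97M-V/def2-TZVP//B3LYP-D3(BJ)/def2-SVP in the gas phase.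

A standard state is the reference pressure or concentration at which every species is taken to stand when a free energy is quoted, and for dissolved molecules that reference is a concentration.

On that reference, the harmonic treatment gives a barrier of 37.1 kcal/mol above the separated molecules, in free energy (harmonic, 1 M) at ωB97M-V/def2-TZVP//B3LYP-D3(BJ)/def2-SVP in the gas phase. The treatment after Grimme gives a barrier of 37.6 kcal/mol above the separated molecules, in free energy (low modes after Grimme, 1 M) at ωB97M-V/def2-TZVP//B3LYP-D3(BJ)/def2-SVP in the gas phase.

Now keep the geometries and change the method: the barrier in electronic energy above the separated molecules in the gas phase, always with the saddle point and the minima on both sides as optimised at B3LYP-D3(BJ)/def2-SVP, comes to 16.7 kcal/mol at B3LYP-D3(BJ)/def2-SVP, 21.2 kcal/mol at M06-2X/6-311+G(d,p), 22.9 kcal/mol at M06-2X/def2-TZVP, 19.0 kcal/mol at PBE0-D3(BJ)/def2-TZVP and 23.2 kcal/mol at ωB97M-V/def2-TZVP. Set against the starting point, in electronic energy in the gas phase, the change from B3LYP-D3(BJ)/def2-SVP to M06-2X/6-311+G(d,p)//B3LYP-D3(BJ)/def2-SVP raises the barrier, counted from the separated molecules, by 4.5 kcal/mol. Likewise, in electronic energy in the gas phase, the change from B3LYP-D3(BJ)/def2-SVP to M06-2X/def2-TZVP//B3LYP-D3(BJ)/def2-SVP raises the barrier, counted from the separated molecules, by 6.2 kcal/mol. In the same way, in electronic energy in the gas phase, the change from B3LYP-D3(BJ)/def2-SVP to PBE0-D3(BJ)/def2-TZVP//B3LYP-D3(BJ)/def2-SVP raises the barrier, counted from the separated molecules, by 2.3 kcal/mol.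

Where does the step lead? The step has a reaction energy of -37.5 kcal/mol between the minima at the two ends of the path, in electronic energy at ωB97M-V/def2-TZVP//B3LYP-D3(BJ)/def2-SVP in the gas phase. Its geometries yield a reaction energy of -34.3 kcal/mol between the minima at the two ends of the path, in electronic energy at B3LYP-D3(BJ)/def2-SVP in the gas phase. The step also has a reaction energy of -37.4 kcal/mol between the separate, relaxed molecules of the two sides, in electronic energy at ωB97M-V/def2-TZVP//B3LYP-D3(BJ)/def2-SVP in the gas phase.

The blind forecast of -15.0 kcal/mol for the reaction energy in electronic energy between the separate, relaxed molecules of the two sides at ωB97M-V/def2-TZVP//B3LYP-D3(BJ)/def2-SVP in the gas phase was 22.4 kcal/mol too high.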